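What could a forecaster see of this step, and what stayed hidden from it? The forecaster saw the structures, the changing bonds, the level, the medium and the question, and it saw no number of the calculation. Drawn out, the step is `Fc1cc(F)c[n:7]c1.CC(C)[C:3](=[O:2])[O:8][OH:4]>>Fc1cc(F)c[n+:7]([O-:4])c1.CC(C)[C:3]([OH:2])=[O:8]`. The step drawn here, read from left to right, is an oxidation of a pyridine at nitrogen to its N-oxide by a peracid. Partner A is `Fc1c[n:7]cc(F)c1`, which bears N7, and partner B is `CC(C)[C:3](=[O:2])[O:8][OH:4]`, which bears H4, O2, C3, O4 and O8.

What can anyone read off these drawings? Partner A is a six-membered ring with two fluorine atoms on its carbons. N7 is its one ring nitrogen. In partner B, C3 carries an isopropyl group, a double bond to O2 and a single bond to O8. O8 is joined to O4, and O4 bears H4. Comparing the two sides, N7-O4 and H4-O2 form, and O4-O8 and O4-H4 break. C3-O2 drops to a single bond, and O8-C3 rises to a double bond. The drawings say which bonds change, but they give neither a height nor a geometry for the saddle point.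

The forecaster reasoned that the two fluorine atoms would pull electron density from the nitrogen lone pair and make it a poorer donor. It reasoned that the gas phase would offer the polar transition state no solvent help. The forecaster expected both effects to keep the barrier up, and it guessed one value for the enthalpy. The forecaster expected the proton shift to trail the motion of the heavy atoms. At the saddle point H4 should still sit mainly on O4, with O4-H4 slightly stretched. The contact from H4 to O2 should not yet be a covalent bond. The forecaster pictured N7-O4 still long and O4-O8 stretched but unbroken, and it judged the transition state central.

Each of these claims needs its own test, and the height comes up for testing ahead of the rest. How high is the saddle point above the two molecules? What follows is enthalpy at ωB97M-V/def2-TZVP on geometries from B3LYP-D3(BJ)/def2-SVP in the gas phase, with each barrier counted from the separated molecules, wherever nothing else is named. One answer is a barrier of 15.9 kcal/mol above the separated molecules, in electronic energy at B3LYP-D3(BJ)/def2-SVP in the gas phase. The answer for the enthalpy is a barrier of 26.2 kcal/mol above the separated molecules, in enthalpy at ωB97M-V/def2-TZVP//B3LYP-D3(BJ)/def2-SVP in the gas phase. The blind forecast of 20.0 kcal/mol for the barrier in enthalpy above the separated molecules at ωB97M-V/def2-TZVP//B3LYP-D3(BJ)/def2-SVP in the gas phase lies 6.2 kcal/mol under the calculated value. Across the whole step, the calculation has a -18.9 kcal/mol reaction energy between the separate, relaxed molecules of the two sides, in enthalpy at ωB97M-V/def2-TZVP//B3LYP-D3(BJ)/def2-SVP in the gas phase.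

What does each molecule pay to reach the geometry of the saddle point? The electronic distortion energy of partner B at B3LYP-D3(BJ)/def2-SVP in the gas phase, 34.7 kcal/mol, is larger than that of partner A, 1.2 kcal/mol. Against that cost stands an electronic interaction energy of -20.1 kcal/mol between the two distorted partners at the transition state at B3LYP-D3(BJ)/def2-SVP in the gas phase.

Any statement about the bonds needs its terms fixed. The charges are IAO charges and the bond orders are of Wiberg's kind, in the IAO basis, at B3LYP-D3(BJ)/def2-SVP. Where has the charge gone at the saddle point? Partner A has given up 0.44 e of charge at the transition state, and partner B has taken up 0.44 e of charge at the transition state. The pair for the attacking nitrogen is -0.22 e on N7 at the reactant end of the path and 0.00 e on N7 at the transition state. For the oxygen that leaves with the acid, the pair is -0.18 e on O8 at the reactant end of the path and -0.40 e on O8 at the transition state.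

Where does the proton stand at that point? The computed path has an O4-H4 distance of 1.00 Å at the reactant end of the path and an O4-H4 distance of 1.03 Å at the transition state. The forecast of 1.02 Å for O4-H4 is 0.01 Å shorter than the calculated value and counts as a hit. The contact to the carbonyl oxygen comes to an H4-O2 distance of 1.54 Å. The forecast of 1.65 Å for H4-O2 is 0.11 Å longer than the calculated value.

What of the heavy atoms that carry the oxygen across? The peroxide link has an O4-O8 distance of 1.43 Å at the reactant end of the path and an O4-O8 distance of 1.92 Å at the transition state. The link to the ring nitrogen has an N7-O4 distance of 1.77 Å and an N7-O4 distance of 1.28 Å at the product end of the path. Is there an intermediate on the way? The path runs in one stage. Motion across the barrier comes with a single imaginary frequency of 436i cm-1. Of the stretching of the four forming and breaking bonds in the imaginary mode, O4-O8 makes up 46%, and of the stretching of the four forming and breaking bonds in the imaginary mode, N7-O4 makes up 44%.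

Distances alone cannot place the saddle point along the path, so the remaining question is how much of each change has happened. O4-O8 has covered 56% of the way to its product bond order at the transition state, and N7-O4 has covered 39% of the way to its product bond order. H4-O2 has covered 28% of the way to its product bond order, and O4-H4 has covered 8% of the way to its product bond order. The four forming and breaking bonds have made 33% of their change in bond order on average. The blind forecast that the transition state would be central does not hold: the saddle point is early.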